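Question: for the reaction `[NH2:1][C-:9]=[N+:2]=[NH:7].C[C:10]#[N:3]>>[H]/[N:7]=[N:2]\[C:9]([C:10](C)=[NH:3])=[N:1]/[H]`, follow the bond changes along the computed path, locate the transition state and give the barrier.

Answer. The bonds change in a ring of five atoms: C9, C10, N3, H1 and N1. C9 is the carbon of `[NH2:1][C-:9]=[N+:2]=[NH:7]` that carries the formal negative charge; it is bonded to the amino nitrogen N1 on one side and to the positively charged N2 on the other, and N2 is bonded in turn to N7. H1 is one of the hydrogens on N1. The other partner, `C[C:10]#[N:3]`, brings the cyano carbon C10, which bears the methyl group, and the cyano nitrogen N3. In the product `[H]/[N:7]=[N:2]\[C:9]([C:10](C)=[NH:3])=[N:1]/[H]` the two molecules are joined through carbon, and H1 has moved from one nitrogen to the other.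

Read off the drawings, C9-C10 forms and N3-H1 forms, while N1-H1 breaks. Around these three, the drawn bonds shift as well. C9-N1 rises to a double bond. C9-N2 drops to a single bond. The triple bond of the cyano group becomes the double bond of an imine.

Three questions are open. Do the carbon-carbon bond and the transfer of the hydrogen run side by side, or one after the other? Where on the path does the transition state lie? How high is the barrier?

Two conventions are needed to follow the path: the bond orders are of Wiberg's kind, in the IAO basis, and what follows is electronic energy at B3LYP-D3(BJ)/def2-SVP in the gas phase wherever nothing else is named, with each barrier counted from the complex of the two partners.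

At the reactant end, the things to look at are the distance between the two carbons and the position of H1 between its two nitrogens. In the calculation, at 1% of the stretch of the path in which the bonds change the electronic energy at B3LYP-D3(BJ)/def2-SVP in the gas phase is 8.4 kcal/mol above the complex of the two partners, with C9-C10 at 2.36 Å (bond order 0.11), N3-H1 at 2.01 Å (0.06), N1-H1 at 1.03 Å (0.83).

The next thing to look at is the top of the profile, with the same three bonds in view. There, at 67% of that stretch the energy is 22.6 kcal/mol, with C9-C10 at 1.71 Å (bond order 0.66), N3-H1 at 1.50 Å (0.31), N1-H1 at 1.17 Å (0.58). This is the saddle point: the transition state lies at 67% of the stretch of the path in which the bonds change. As for its character, judged by how far the bond changes have come, the transition state is central.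

Now the question of sequence. For the carbon-carbon bond and the bond from nitrogen to hydrogen that is made, along the path C9-C10 changes before N3-H1. For the two bonds to H1, along the path N1-H1 and N3-H1 change together. On the overall course, along the path the bonds change in one stage.

The height of the saddle point is the next question. The path's own level yields a barrier of 22.6 kcal/mol in electronic energy above the complex of the two partners at B3LYP-D3(BJ)/def2-SVP in the gas phase. A single-point energy on the same geometries comes out as a barrier of 27.1 kcal/mol in electronic energy above the complex of the two partners at ωB97M-V/def2-TZVP//B3LYP-D3(BJ)/def2-SVP in the gas phase.

What remains is the product end, where H1 is to be sought at N3 and the two carbons at bonding distance. The computed path ends as follows: at 99% of the stretch of the path in which the bonds change the electronic energy at B3LYP-D3(BJ)/def2-SVP in the gas phase is 4.3 kcal/mol below the complex of the two partners, with C9-C10 at 1.56 Å (bond order 0.92), N3-H1 at 1.05 Å (0.84), N1-H1 at 1.91 Å (0.07).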